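`[CH:7]#[N+:2][CH2-:3].FC(F)C[C:1]#[CH:6]>>FC(F)C[C:1]1=[CH:6][CH2:3][N:2]=[CH:7]1`

`c1ccc([C:7]#[N+:2][CH2-:3])cc1.FC(F)C[C:1]#[CH:6]>>FC(F)C[C:1]1=[CH:6][CH2:3][N:2]=[C:7]1c1ccccc1`

As drawn, from left to right, either reaction is a 1,3-dipolar cycloaddition of a nitrile ylide to an alkyne.

The single change between the two structures stands on C7: the hydrogen member has a hydrogen atom there, the phenyl member a phenyl group joined through one of its ring carbons. C7 is itself a reacting atom, one end of the ylide. Each ylide is a chain of three atoms, C7, N2 and C3, apart from the group on C7: C7 is triply bonded to N2, which bears a formal positive charge, and C3 is a methylene carbon with a formal negative charge. The partner in both members is the same terminal alkyne. Its triple bond joins C1 and C6; C6 bears a hydrogen atom, and C1 bears a methylene carbon linked to a difluoromethyl carbon. Two bonds form in each member: C7-C1 and C3-C6. No bond breaks as drawn. The triple bond C1-C6 becomes a double bond, and the carbon-nitrogen triple bond of the ylide becomes a double bond as well. Each product is a five-membered ring of four carbons and one nitrogen. Going round it, C1 is double-bonded to C6, C6 is joined to C3, C3 to N2, N2 is double-bonded to C7, and C7 closes back onto C1. The side chain stays on C1, and the group on C7 stays there as a substituent of the new ring.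

The numbers compared are barriers at B3LYP-D3(BJ)/def2-SVP in the gas phase; which barrier is the lower is said only for gaps over 1.0 kcal/mol; both members' barriers are counted from the separated molecules; each structure is optimised at B3LYP-D3(BJ)/def2-SVP, and the harmonic frequencies are computed on it at the same level; zero-point-corrected means that the zero-point energy of the harmonic vibrations is added to the electronic energy.

For the hydrogen member the barrier in electronic energy is 6.1 kcal/mol, for the phenyl member it is 4.7 kcal/mol; between the two lies a gap of 1.4 kcal/mol, the phenyl member being the lower.

The hydrogen member's barrier stands at 7.1 kcal/mol and the phenyl member's at 5.4 kcal/mol in the zero-point-corrected energy: the two lie 1.7 kcal/mol apart, and the phenyl member has the lower barrier.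

Going from electronic energy to the zero-point-corrected energy, the barrier of the hydrogen member moves by +1.0 kcal/mol, that of the phenyl member by +0.7 kcal/mol: the gap (the phenyl member's barrier less the hydrogen member's) goes from -1.4 kcal/mol to -1.7 kcal/mol and so moves by 0.3 kcal/mol.

With 136 pairs of 153 reactions of this class counted, a single barrier moves by a median of 0.9 kcal/mol, the gap of a pair by a median of 0.2 kcal/mol, signs left aside; eight of ten gaps stay within 0.4 kcal/mol; where the gap is called in electronic energy, in 99 pairs, the order holds in the zero-point-corrected energy in 94, turns in none and is too close to call in 5; this pair is among those counted.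

If a further pair of this class is in question, the gap in the zero-point-corrected energy is estimated as the gap in electronic energy, plus or minus 0.4 kcal/mol in eight cases of ten; against a gap's 0.2 kcal/mol, a barrier's own median move is 0.9 kcal/mol: twice as much or more; these numbers leave aside how near the harmonic treatment comes to the truth.

Worked on this pair: a move of 0.3 kcal/mol, within the allowance of 0.4 kcal/mol; the order of the two holds, with the phenyl member the lower in electronic energy as in the zero-point-corrected energy.

How often such an estimate holds was counted on some computed cases of the class; for further cases it may hold less often.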